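Student: In `C[C:7](=O)[O:2][N-:9][C:4](=[O:3])[CH2:5]CC1CCCC1>>C[C:7](=O)[O-:2].C1CCC(C[CH2:5][N:9]=[C:4]=[O:3])C1`, which bonds have to change, and how does the step run?

Tutor: Start with the drawn bonds. C5-N9 forms, and C5-C4 and N9-O2 break. C4-N9 rises to a double bond. The step drawn here, read from left to right, is a Lossen rearrangement of an O-acyl hydroxamate anion to an isocyanate and a carboxylate ion.

Now look at the atoms around those bonds. N9 bears the formal negative charge and is bonded to C4 and O2. C4 is a carbonyl carbon, double-bonded to O3. C5 is a methylene carbon on C4, and it carries the chain. That chain ends in a five-membered carbon ring. O2 is joined to the carbonyl carbon C7 and leaves with it as the carboxylate ion.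

This leaves an open question. Does N9-O2 break in the same stage as the shift of C5, or does an intermediate come in between? The path has a single stage. Which bond moves first? Along the path N9-O2 changes before C5-N9, and along the path N9-O2 changes before C5-C4.

Let us compare the geometries. The starting structure has C5-C4 at 1.53 Å at the reactant end of the path and N9-O2 at 1.46 Å. The saddle point has 2.06 Å for C5-N9 and 1.73 Å for C5-C4 and 2.20 Å for N9-O2 at the transition state. The new bond ends up with C5-N9 at 1.44 Å at the product end of the path.

How far has each bond come at the saddle point? Here, bond orders are Wiberg bond orders in the IAO basis and charges are IAO charges, at B3LYP-D3(BJ)/ma-def2-SVP (with p functions on hydrogen). N9-O2 stands at 75% of its change in bond order at the transition state, and C5-C4 stands at 42% of its change in bond order. Next, C5-N9 stands at 30% of its change in bond order. Across all three, the three forming and breaking bonds have made 49% of their change in bond order on average, and the transition state is central.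

What happens to the charge on the leaving oxygen? O2 carries -0.28 e on O2 at the reactant end of the path, and the saddle point has -0.60 e on O2 at the transition state.

That brings us to the energy of the step. Throughout, energies are given in electronic energy with zero-point energy at ωB97M-V/def2-TZVP//B3LYP-D3(BJ)/ma-def2-SVP (with p functions on hydrogen) in a conductor-like polarizable continuum model of water and a barrier is counted from the minimum at the reactant end of the path, unless something else is named; the geometries were optimised in that medium too. The calculation gives a barrier that comes to 26.5 kcal/mol above the minimum at the reactant end of the path, in electronic energy with zero-point energy at ωB97M-V/def2-TZVP//B3LYP-D3(BJ)/ma-def2-SVP (with p functions on hydrogen) in a conductor-like polarizable continuum model of water. Where does the step finish? It closes with a -30.4 kcal/mol reaction energy between the minima at the two ends of the path, in electronic energy with zero-point energy at ωB97M-V/def2-TZVP//B3LYP-D3(BJ)/ma-def2-SVP (with p functions on hydrogen) in a conductor-like polarizable continuum model of water.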